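`FC(F)(F)/[CH:8]=[CH:3]/[CH+][C:9](Cl)=[CH2:1]`

A trifluoromethyl group on C8 and a chlorine on C9 are the two things to notice in `FC(F)(F)/[CH:8]=[CH:3]/[CH+][C:9](Cl)=[CH2:1]>>FC(F)(F)[C@@H:8]1[CH2:1][C+:9](Cl)C=[CH:3]1`. The step drawn here, read from left to right, is a 4 pi electrocyclic ring closure of a pentadienyl cation.

The reactant is a chain of five carbons with a positive charge, and the trifluoromethyl carbon hangs off one end. Read along the chain, it runs C8, C3, an unlabelled carbon, C9, C1. C8 is a chain end: it carries one hydrogen and the trifluoromethyl group, and it is double-bonded to C3. C1 is the other chain end, a methylene end, double-bonded to C9. C9 has no hydrogen and carries the chlorine. C3 carries one hydrogen and no other group. The unlabelled carbon in the middle carries one hydrogen and the formal positive charge, and it links C3 to C9. The double bond C3-C8 is drawn trans, with the trifluoromethyl group and the charged carbon on opposite sides of it.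

One molecule goes in and one comes out, with the same atoms. C1-C8 is the one new bond, and no bond breaks. C1-C9 drops to a single bond, and C3-C8 drops to a single bond. The product is a five-membered carbon ring, closed by C1-C8. In it C8 is a stereocentre, bearing the trifluoromethyl group and one hydrogen. C9 now bears the chlorine and the formal positive charge, and the one double bond of the ring runs from C3 to the carbon that was charged in the reactant.

The geometries come from B3LYP-D3(BJ)/def2-SVP; the barriers, electronic energies in the gas phase, count from the reactant at its lowest located minimum. At B3LYP/def2-SVP this step's barrier is 13.0 kcal/mol, at B3LYP-D3(BJ)/def2-SVP 11.3 kcal/mol: a move by -1.7 kcal/mol. Eight of ten of the 87 steps of its class computed alike show a move between -2.3 kcal/mol and -0.2 kcal/mol, with a median of -1.2 kcal/mol: this step lies inside that span. A next step of this class computed alike: its barrier at B3LYP/def2-SVP plus the class's median, give or take 1.1 kcal/mol, is what to expect at B3LYP-D3(BJ)/def2-SVP: it held in eight of ten or more of these steps. This step's own sum, 11.8 kcal/mol, misses its barrier at B3LYP-D3(BJ)/def2-SVP by 0.5 kcal/mol: within the allowance; taken as it is, the barrier at B3LYP/def2-SVP misses that at B3LYP-D3(BJ)/def2-SVP by 1.7 kcal/mol; this step is one of the 87 steps counted.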